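`c1ccc(O[C@H:1]([CH2:3][CH:8]=[CH2:4])[CH:2]=[CH2:7])cc1>>c1ccc(O/[CH:1]=[CH:2]/[CH2:7][CH2:4][CH:8]=[CH2:3])cc1`

`Fc1cc(F)cc([C@H:1]([CH2:3][CH:8]=[CH2:4])[CH:2]=[CH2:7])c1>>Fc1cc(F)cc(/[CH:1]=[CH:2]/[CH2:7][CH2:4][CH:8]=[CH2:3])c1`

One class holds both reactions shown: taken from left to right as drawn, either one is a Cope rearrangement.

The phenoxy member and the 3,5-difluorophenyl member share one labelled carbon skeleton, and in both the bonds change at the same atoms. On each left-hand side stands a branched molecule whose centre is C1, a stereocentre bearing one hydrogen atom, a vinyl arm made of C2 and C7, and an allyl arm made of C3, C8 and C4. On each right-hand side stands an open chain: an alkene of C1 and C2, then the methylene carbons C7 and C4, then a terminal alkene of C8 and C3.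

The right-hand side has a new bond, C4-C7, and C3-C1 is lost. C1-C2 and C8-C3 are single on the left-hand side and double on the right-hand side. C2-C7 and C4-C8 are double on the left-hand side and single on the right-hand side.

The one group changed stands on C1, an atom whose bonds change, on both sides of each reaction. In the phenoxy member it is a phenoxy group, joined to C1 through its oxygen atom. In the 3,5-difluorophenyl member it is a 3,5-difluorophenyl group, joined to C1 through a ring carbon.

Lower means further towards the negative; at 1.0 kcal/mol or less apart, two reaction energies are too close to call; what is compared throughout is the electronic reaction energy in the gas phase; right-hand side less left-hand side, taken between the reactant and the product, each at its lowest located minimum: that is either member's reaction energy; the same structures, those optimised at B3LYP-D3(BJ)/def2-SVP, are used at both levels.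

For the reaction energy at B3LYP-D3(BJ)/def2-SVP the calculation returns -2.4 kcal/mol for the phenoxy member and -5.8 kcal/mol for the 3,5-difluorophenyl member, so that the 3,5-difluorophenyl member lies 3.4 kcal/mol lower.

The reaction energies at B3LYP-D3(BJ)/def2-TZVP are -1.9 kcal/mol (the phenoxy member) and -5.1 kcal/mol (the 3,5-difluorophenyl member): a difference of 3.2 kcal/mol, and the 3,5-difluorophenyl member lies lower.

On paper, the 3,5-difluorophenyl member's reaction forwards and the phenoxy member's backwards add up to an exchange, whose energy is the 3,5-difluorophenyl member's reaction energy less the phenoxy member's.

Putting B3LYP-D3(BJ)/def2-TZVP in place of B3LYP-D3(BJ)/def2-SVP shifts the phenoxy member's reaction energy by +0.5 kcal/mol and the 3,5-difluorophenyl member's by +0.7 kcal/mol; the difference reads -3.4 kcal/mol at B3LYP-D3(BJ)/def2-SVP and -3.2 kcal/mol at B3LYP-D3(BJ)/def2-TZVP and so changes by 0.2 kcal/mol.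

The count for this class covers 249 pairs built from 192 reactions: by size, reaction energies shift by 0.5 kcal/mol in the median and differences change by 0.5 kcal/mol; eight in ten differences change by no more than 0.9 kcal/mol; ranking is possible at B3LYP-D3(BJ)/def2-SVP for 184 pairs: at B3LYP-D3(BJ)/def2-TZVP the ranking comes out the same in 166, opposite in none, too close to call in 18; this pair is part of that count.

For a pair of the class that was not counted, no correction is applied: the difference at B3LYP-D3(BJ)/def2-SVP is taken over at B3LYP-D3(BJ)/def2-TZVP, and eight times out of ten that misses by 0.9 kcal/mol or less; the ranking is kept in 166 of 184 ranked pairs; in this class one reaction energy alone shifts no more than a difference changes: 0.5 kcal/mol against 0.5 kcal/mol in the median; the counts compare one setting with the other and give no verdict on either level.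

This pair's own difference changes by 0.2 kcal/mol between the two settings, within the rule's 0.9 kcal/mol; at B3LYP-D3(BJ)/def2-SVP as at B3LYP-D3(BJ)/def2-TZVP, the lower reaction energy belongs to the 3,5-difluorophenyl member.

How often such an estimate holds was counted on some computed cases of the class; for further cases it may hold less often.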